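Which groups sit on the reacting atoms, before any number is asked for? The propyl member, with labels on the atoms that react, is drawn as `CCC/[N:5]=[C:6](\C)[CH:8]=[C:4](C)[CH3:2]>>CCC[NH:5]/[C:6](C)=[CH:8]\[C:4](C)=[CH2:2]`. H2 stands on the methyl carbon C2 in the reactant and on N5 in the product, so the H2-C2 bond breaks and the H2-N5 bond forms. Along the chain between those two atoms, the C6-N5 and C4-C8 bonds drop to single bonds and the C2-C4 and C6-C8 bonds rise to double bonds. C4 carries a second methyl group beside C2, and C6, next to N5, carries a methyl group of its own. The group that varies stands on N5 itself, the atom that takes up H2. In the other member, `CC(C)=C/C(C)=N/c1cccc(Cl)c1`, a 3-chlorophenyl ring stands there in place of the propyl chain.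

What should that one change do? The forecaster reasoned that the barrier would depend on how willing N5 would be to accept the hydrogen. It reasoned that a propyl group would raise the electron density on N5 and leave the lone pair available. The forecaster expected the aryl ring to draw lone-pair density from N5 into its pi system and the chlorine to withdraw more. The forecaster concluded that this nitrogen would be a poorer receiver of the hydrogen. The forecaster expected the propyl member to have the lower barrier and guessed a figure for the gap.

Unless the sentence names something else, read every energy as electronic energy at ωB97M-V/def2-TZVP on geometries from B3LYP-D3(BJ)/def2-SVP in the gas phase and every barrier as measured from the reactant at its lowest located minimum. The blind forecast that the propyl member would have the lower barrier holds: the barrier in electronic energy above the reactant at its lowest located minimum at ωB97M-V/def2-TZVP//B3LYP-D3(BJ)/def2-SVP in the gas phase for the propyl member, 27.6 kcal/mol, is lower than that for the 3-chlorophenyl member, 29.0 kcal/mol. On the size of the gap, the blind forecast of 2.0 kcal/mol for the gap by which the propyl member would lie below the other, both barriers taken in electronic energy above the reactant at its lowest located minimum at ωB97M-V/def2-TZVP//B3LYP-D3(BJ)/def2-SVP in the gas phase, came out 0.6 kcal/mol too large, which counts as a hit. Read from one member to the other, the barrier in electronic energy above the reactant at its lowest located minimum at ωB97M-V/def2-TZVP//B3LYP-D3(BJ)/def2-SVP in the gas phase of the 3-chlorophenyl member lies 1.4 kcal/mol above that of the propyl member.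

What has to be known next is how each bond stands at the transition state. The bond orders are of Wiberg's kind, in the IAO basis, at B3LYP-D3(BJ)/def2-SVP. Does the group on N5 touch the bond that forms at that atom, H2-N5, and what of H2-C2, at the far end of the reacting chain? The two members are about the same in the H2-N5 distance, the H2-C2 distance, the share of its change in bond order that H2-N5 has made and the share of its change in bond order that H2-C2 has made, all at the transition state. Within each member, how do those two bonds stand against each other? H2-C2 and H2-N5 are about equally far along at the transition state of the propyl member, and at the transition state of the 3-chlorophenyl member, H2-C2 and H2-N5 are about equally far along. Where on the path does the saddle point stand? The transition state is central in both members. And where does the step end? The reaction energy in electronic energy between the reactant and the product, each at its lowest located minimum at ωB97M-V/def2-TZVP//B3LYP-D3(BJ)/def2-SVP in the gas phase for the propyl member, 2.7 kcal/mol, is lower than that for the 3-chlorophenyl member, 5.1 kcal/mol. One check remains: what does the pair of barriers look like with the method that supplied the geometries? The barrier in electronic energy above the reactant at its lowest located minimum at B3LYP-D3(BJ)/def2-SVP in the gas phase for the 3-chlorophenyl member, 24.8 kcal/mol, is higher than that for the propyl member, 23.6 kcal/mol.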